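`O=c1o[cH:3][cH:9][cH:7][cH:1]1.CCC[CH:8]=[CH2:4]>>CCC[C@H:8]1[C@@H:1]2C(=O)O[C@@H:3]([CH:9]=[CH:7]2)[CH2:4]1`

`O=c1o[cH:3][cH:9][cH:7][cH:1]1.Cc1ccc([CH:8]=[CH2:4])cc1>>Cc1ccc([C@H:8]2[C@@H:1]3C(=O)O[C@@H:3]([CH:9]=[CH:7]3)[CH2:4]2)cc1`

Read from left to right, both reactions drawn here are of one class: each is a Diels-Alder reaction of a 2-pyrone with an alkene.

The single change between the two structures is the group on C8: a propyl chain in the propyl member, and in the 4-methylphenyl member a benzene ring carrying a methyl group opposite the point where it joins C8. C8 gains a bond in the reaction, which puts the changed group directly on a reacting atom.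

Everything else is shared. The pyrone is a six-membered ring of five carbons and one oxygen, with a carbonyl carbon next to the ring oxygen. Going round from that carbonyl carbon, the ring runs through C1, C7, C9 and C3, and C3 is bonded to the ring oxygen. The drawn double bonds C1-C7 and C9-C3 make up the diene, with C1 and C3 as its ends. The alkene in each member has its double bond at C8-C4: C4 is a methylene end, and C8 carries one hydrogen and the group.

Two bonds form: C1-C8 and C3-C4. C1-C7, C9-C3 and C8-C4 each drop to a single bond, and C7-C9 rises to a double bond. Each product has a new six-membered carbon ring made of C1, C7, C9, C3, C4 and C8, with its double bond at C7-C9. The carbonyl carbon and the ring oxygen remain as a two-atom lactone bridge between C1 and C3, which makes each product a bridged bicyclic lactone with the group on C8.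

The kind of energy and the medium stay the same throughout: electronic energy, in the gas phase; which barrier is the lower is said only for gaps over 1.0 kcal/mol; the two barriers have the same kind of zero: the separated molecules; one set of geometries, from B3LYP-D3(BJ)/def2-SVP, serves both levels.

The barriers at B3LYP-D3(BJ)/def2-SVP are 16.3 kcal/mol for the propyl member and 13.3 kcal/mol for the 4-methylphenyl member: the two lie 3.0 kcal/mol apart, and the 4-methylphenyl member has the lower barrier.

At ωB97M-V/def2-TZVP the barrier is 20.1 kcal/mol for the propyl member and 18.0 kcal/mol for the 4-methylphenyl member; between the two lies a gap of 2.1 kcal/mol, the 4-methylphenyl member being the lower.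

Going from B3LYP-D3(BJ)/def2-SVP to ωB97M-V/def2-TZVP, the barrier of the propyl member moves by +3.8 kcal/mol, that of the 4-methylphenyl member by +4.7 kcal/mol; the gap between the two, counted as the 4-methylphenyl member's barrier less the propyl member's, changes from -3.0 kcal/mol to -2.1 kcal/mol, by 0.9 kcal/mol.

With 178 pairs of 125 reactions of this class counted, 4.4 kcal/mol is the median size of a barrier's move and 0.5 kcal/mol that of a gap's; eight of ten gaps move by 1.1 kcal/mol or less; where the gap is called at B3LYP-D3(BJ)/def2-SVP, in 128 pairs, the order holds at ωB97M-V/def2-TZVP in 114, turns in 1 and is too close to call in 13; this pair is one of those counted.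

With a further pair of the class in view, carry the gap over from B3LYP-D3(BJ)/def2-SVP to ωB97M-V/def2-TZVP unchanged and allow 1.1 kcal/mol, which covers eight cases of ten; a barrier by itself moves by 4.4 kcal/mol in the median, at least twice as far as a gap (0.5 kcal/mol); none of these numbers says how accurate either level is.

The gap of this pair moves by 0.9 kcal/mol, which lies within the 1.1 kcal/mol that covers eight cases of ten; the 4-methylphenyl member has the lower barrier at B3LYP-D3(BJ)/def2-SVP and at ωB97M-V/def2-TZVP alike: the order holds.

How often such an estimate holds was counted on some computed cases of the class; for further cases it may hold less often.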